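In `[CH2:7]=[N+:4]([C-:3](C#N)[C:6](=[O:1])C(F)(F)F)C(C)C` the nitrogen N4 carries an isopropyl group, is joined by a double bond to the methylene end C7, and is also bonded to C3. N4 is drawn with a plus sign and C3 with a minus sign. C3 bears a cyano group and the acyl carbon C6, and C6 holds a trifluoromethyl group and the carbonyl oxygen O1. The two ends of this chain, C7 and O1, are separated by N4, C3 and C6.

The reaction as drawn is `CC(C)[N+:4](=[CH2:7])[C-:3](C#N)[C:6](C(F)(F)F)=[O:1]>>CC(C)[N:4]1[CH2:7][O:1][C:6](C(F)(F)F)=[C:3]1C#N`. As drawn, from left to right, this step is a ring closure of an acyl azomethine ylide to a 4-oxazoline. The product `CC(C)N1COC(C(F)(F)F)=C1C#N` has a five-membered ring.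

Reading the two sides against each other, C7-O1 forms and closes the ring. It is the one bond drawn as new, and no pair of atoms bonded on the left stands unbonded on the right. C6-O1 drops to a single bond, N4-C7 drops to a single bond, and C3-C6 rises to a double bond. The cyano, trifluoromethyl and isopropyl groups stay on C3, C6 and N4. The drawing leaves open how these changes are distributed along the path.

In what comes next, by bond order is meant the Wiberg bond order in the IAO basis, by charge the IAO charge, at B3LYP-D3(BJ)/def2-SVP. How long is C7-O1 at the transition state? How far has it come there, and where do the other three bonds stand? What happens to the charge on the two atoms that meet? Where does the transition state lie between the two ends, and how high is it?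

The new bond in the optimised structure spans a C7-O1 distance of 1.98 Å at the transition state, set against a C7-O1 distance of 1.45 Å at the product end of the path. In terms of bond order, the calculation places C7-O1 with a bond order of 0.40 at the transition state, and C7-O1 has made 37% of its change in bond order. The other three bonds stand at this point with C3-C6 with a bond order of 1.41, N4-C7 with a bond order of 1.44 and C6-O1 with a bond order of 1.41.

For the methylene end, the computed pair is a charge of -0.17 e on C7 at the reactant end of the path and a charge of 0.00 e on C7 at the transition state. For the oxygen end, the pair is a charge of -0.44 e on O1 at the reactant end of the path and a charge of -0.42 e on O1 at the transition state.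

As to position on the path, this is an early transition state, and the path runs in one stage.

Two questions remain: the height of this point and the place where the step ends. For both, energies are given in free energy (low modes after Grimme, 1 M) at ωB97M-V/def2-TZVP//B3LYP-D3(BJ)/def2-SVP in the gas phase and a barrier is counted from the reactant at its lowest located minimum, unless something else is named. The calculation puts the climb at a barrier of 7.6 kcal/mol in free energy (low modes after Grimme, 1 M) above the reactant at its lowest located minimum at ωB97M-V/def2-TZVP//B3LYP-D3(BJ)/def2-SVP in the gas phase. Where does the step end? With the ring closed, the path arrives at a -5.6 kcal/mol reaction energy in free energy (low modes after Grimme, 1 M) between the reactant and the product, each at its lowest located minimum at ωB97M-V/def2-TZVP//B3LYP-D3(BJ)/def2-SVP in the gas phase.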